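Which bonds have to be made and broken in this step, and between which labelled atoms? Read them off the reaction as drawn: `COc1cccc([C:4]2=[CH:3][CH2:6][C:7](=O)[O:2][C@H:5]2C)c1>>COc1cccc(/[C:4]([CH:3]=[CH2:6])=[CH:5]/C)c1.O=[C:7]=[O:2]`. As drawn, from left to right, this step is a retro-hetero-Diels-Alder loss of carbon dioxide from a 3,6-dihydro-2-pyranone to a diene.

Start with the left side, `COc1cccc([C:4]2=[CH:3][CH2:6][C:7](=O)[O:2][C@H:5]2C)c1`. You have one molecule here, a six-membered ring that holds C4, C3, C6, C7, O2 and C5, with C7 as the carbonyl carbon of a cyclic ester and O2 as its ring oxygen. On the right you have two molecules: the open-chain diene `COc1cccc(/[C:4]([CH:3]=[CH2:6])=[CH:5]/C)c1` and carbon dioxide, `O=[C:7]=[O:2]`.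

Which bonds are gone? Two bonds break: C6-C7 and C5-O2. And what is new? No pair of atoms that stood apart on the left is joined on the right; the new double bonds all lie between atoms that were already bonded. C3-C6 rises to a double bond, and C4-C5 rises to a double bond. C3-C4, the ring's double bond on the left, drops to a single bond. O2-C7 rises to a double bond, which gives C7 its two carbon-oxygen double bonds in carbon dioxide.

What sits at the reacting atoms? C4 bears the meta-methoxyphenyl group. C5 bears a methyl group and is a stereocentre on the left; on the right the drawing puts that methyl group trans to the aryl ring across C4-C5. C6 is a ring methylene on the left and the methylene end of the diene on the right.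

The level is B3LYP-D3(BJ)/def2-SVP in the gas phase, for geometries and harmonic frequencies too; the class is one in which one molecule becomes two; both reaction energies are taken between the separate, relaxed molecules of the two sides, the reactant side's energy being taken off the product side's. This step's reaction energy: 5.8 kcal/mol in electronic energy, 2.1 kcal/mol with zero-point energy; the correction is -3.7 kcal/mol. The correction is a change in zero-point energy, the energy that every vibration keeps even at absolute zero: one molecule ends as two, so some vibrations have turned into free motion, and the product side holds less zero-point energy. Over 8,144 computed steps of every class in which one molecule becomes two (up to 24 non-hydrogen atoms), the middle one of the corrections is -3.8 kcal/mol; four in five stay between -5.0 kcal/mol and -2.4 kcal/mol; a step of an unknown class can go by this: take 3.8 kcal/mol off its electronic reaction energy, give or take 1.4 kcal/mol. Set apart as this class, 492 counted steps show a median correction of -3.6 kcal/mol, with -3.9 kcal/mol to -3.3 kcal/mol for four in five; the step told here stands inside that range. The finer rule puts the reaction energy with zero-point energy of a further step of the class at its electronic reaction energy less 3.6 kcal/mol, margin 0.3 kcal/mol (how far that range reaches from its median); a margin here is on the correction alone, not on the reaction energy's own accuracy. The coarser rule, worked on this step, gives 2.0 kcal/mol where the calculation has 2.1 kcal/mol: 0.1 kcal/mol apart, inside the coarser rule's margin of 1.4 kcal/mol. The class's rule on this step: 5.8 kcal/mol less 3.6 kcal/mol gives 2.2 kcal/mol, 0.1 kcal/mol from the computed 2.1 kcal/mol, inside the class's margin of 0.3 kcal/mol; on this step neither rule is the closer.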